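Here is the step, and we start with the groups on its reacting atoms: `O=[C:5]=[C:4](Cl)Cl.C1CC([CH:8]=[O:2])C1>>O=[C:5]1[C:4](Cl)(Cl)[C@H:8](C2CCC2)[O:2]1`. As drawn, from left to right, this step is a [2+2] cycloaddition of a ketene with a carbonyl compound to a beta-lactone.

What sits where on the left side? The ketene `O=[C:5]=[C:4](Cl)Cl` is a chain of oxygen, C5 and C4 joined by two double bonds, and C4 carries two chlorine atoms. The aldehyde `[O:2]=[CH:8]C1CCC1` has C8 double-bonded to O2, and C8 carries one hydrogen and a cyclobutane ring, attached directly through one ring carbon.

What do you find on the right? The beta-lactone `O=C1O[C@@H](C2CCC2)C1(Cl)Cl` is a single molecule with a new four-membered ring, and the cyclobutane ring hangs from it as a substituent.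

Which bonds are new? C4-C8 forms, joining the chlorine-bearing carbon to the aldehyde carbon. C5-O2 forms, joining the central ketene carbon to the aldehyde oxygen.

And what is gone? Two double bonds are lost as such: C4-C5 drops to a single bond, and C8-O2 drops to a single bond.

What do the reacting atoms carry on the product side? C5 is the carbonyl carbon of the lactone. C8 is drawn as a stereocentre, with hydrogen, the cyclobutane ring, C4 and O2 as its four partners.

By reaction energy is meant the difference between the separate, relaxed molecules of the two sides; the comparison is of electronic energies in the gas phase; one set of geometries, optimised at B3LYP-D3(BJ)/def2-SVP, serves both levels. At B3LYP/def2-SVP this step's reaction energy is -36.1 kcal/mol; at B3LYP-D3(BJ)/def2-SVP it is -42.8 kcal/mol: the reaction energy shifts by -6.7 kcal/mol. In this class, with 383 steps counted, shifts run from -7.2 kcal/mol to -4.3 kcal/mol in eight cases of ten, with a median of -5.6 kcal/mol; this step, one of those counted, lies inside that span. With a further step of this class in hand, the estimate of the reaction energy at B3LYP-D3(BJ)/def2-SVP is the value at B3LYP/def2-SVP less 5.6 kcal/mol, allowing 1.6 kcal/mol (how far that span reaches from its median); the margin tells how well the one level can stand in for the other in this class, not how accurate either is. For this step the rule yields -36.1 kcal/mol less 5.6 kcal/mol, that is -41.7 kcal/mol; at B3LYP-D3(BJ)/def2-SVP the calculation gives -42.8 kcal/mol, 1.1 kcal/mol away, inside the margin.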